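Take the step as drawn, `C/[CH:5]=[CH:9]/[CH2:6][O:3]/[CH:4]=[CH:1]\C1OCCO1>>C[C@@H:5]([CH:9]=[CH2:6])[C@H:1](C1OCCO1)[CH:4]=[O:3]`. Which bonds have to be made and broken? C1-C5 forms and O3-C6 breaks: one new carbon-carbon bond, and one carbon-oxygen bond is lost.

Now read the reactant with me. What do you find along its backbone? Start at C5, which bears a methyl group and is doubly bonded to C9. C9 is joined to the methylene carbon C6, C6 to the ether oxygen O3, and O3 to C4. C4 is doubly bonded to C1, and C1 carries a dioxolane ring, five atoms with two oxygens among them. So you have a chain of six atoms, C5, C9, C6, O3, C4, C1, with a double bond at each end and the oxygen inside it. The double bond C9-C5 is drawn trans, the double bond C1-C4 cis.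

What happens to that chain? Its two end atoms, C1 and C5, bond to each other, and O3-C6 breaks in the middle. And the double bonds? C4-O3 rises to a double bond and C6-C9 rises to a double bond, while C1-C4 drops to a single bond and C9-C5 drops to a single bond.

What do you get? In the product, C4 is an aldehyde carbon with O3 as its carbonyl oxygen, and C6 and C9 make a vinyl group on C5. C1 and C5 are now neighbours, each with four different groups, so the product has two stereocentres. Reactant and product are isomers: this is a Claisen rearrangement.

What shape do the reacting atoms take on the way? At the transition state they form a ring of six atoms, a chair. The methyl group on C5 and the dioxolane ring on C1 carry no bond that changes.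

How high is that saddle point?

Each number in a solvent rests on single points at the gas-phase geometries, in electronic energy at B3LYP-D3(BJ)/def2-SVP, and is set against the gas phase; the barrier is counted from the minimum at the reactant end of the path; up to 0.5 kcal/mol counts as about the same. In the calculation the step faces a barrier of 24.4 kcal/mol in the gas phase. Acetonitrile lowers the barrier by 0.5 kcal/mol in the conductor-like model and raises it by 0.1 kcal/mol in SMD: both count as about the same as in the gas phase. Toluene lowers the barrier by 0.3 kcal/mol in the conductor-like model and raises it by 0.2 kcal/mol in SMD: both count as about the same as in the gas phase. In the conductor-like model the barrier comes out about the same in acetonitrile and in toluene: 0.2 kcal/mol apart. The charges are IAO charges. The labelled atoms are the chain as drawn, C1, C4, O3, C6, C9 and C5, and at them C1-C5 forms, O3-C6 breaks, C4-O3 and C6-C9 rise to double bonds, and C1-C4 and C9-C5 drop to single bonds. Signs aside, the labelled atoms bear 0.15 e more charge at the transition state than at the reactant end of the path. In every 100 steps computed alike whose labelled atoms bear over 0.10 e more charge, signs aside, at the transition state, acetonitrile in the conductor-like model lowers the barrier in 64, raises it in 16 and leaves it about the same in 20: this step belongs to the 20 with about the same barrier; in SMD acetonitrile leaves this step's barrier about the same.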